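The cyclobutyl member: `[N-:8]=[N+:4]=[O:7].C/[CH:2]=[CH:6]/C1CCC1>>C[C@@H:2]1[N:8]=[N:4][O:7][C@H:6]1C1CCC1`

The cyanomethyl member: `[N-:8]=[N+:4]=[O:7].C/[CH:2]=[CH:6]/CC#N>>C[C@H:2]1[N:8]=[N:4][O:7][C@@H:6]1CC#N`

Read from left to right, both reactions drawn here are of one class: each is a 1,3-dipolar cycloaddition of nitrous oxide to an alkene.

Same in both: nitrous oxide, a chain of three atoms, N8, N4 and O7, drawn with double bonds along it, the negative charge on N8 and the positive charge on N4. The other partner is an alkene each time, with its double bond between C2 and C6 and a methyl group on C2. Two bonds form, O7-C6 and N8-C2; as drawn, no bond breaks. O7-N4 drops to a single bond, and so does C6-C2. The drawing keeps a double bond between N8 and N4, and the products carry no formal charges.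

Now the one group that differs. It sits on C6, an atom that takes on a new bond. The cyclobutyl member has a four-membered carbon ring there, joined to C6 through one ring carbon; the cyanomethyl member has a methylene carbon there, carrying a cyano group. Each product is a five-membered ring of C2, N8, N4, O7 and C6, with the methyl group on C2 and the varied group on C6.

At 1.0 kcal/mol or less a gap counts as too close to call; the level B3LYP-D3(BJ)/def2-SVP and the gas phase apply to every barrier here; both kinds of energy rest on the geometries computed at B3LYP-D3(BJ)/def2-SVP, and the harmonic frequencies are computed there too; a barrier means, for both members, the height above the separated molecules; for the free energies every molecule counts as an ideal gas at 1 atm and 298.15 K; two freely moving molecules have become one body at the saddle point, which trades translation and rotation for vibration, and the free energy counts this trade where the electronic energy does not.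

The cyclobutyl member comes to a barrier of 22.3 kcal/mol in electronic energy, the cyanomethyl member to one of 24.8 kcal/mol; the cyclobutyl member's is the lower by 2.5 kcal/mol.

In free energy the barrier is 34.2 kcal/mol for the cyclobutyl member and 36.5 kcal/mol for the cyanomethyl member; the cyclobutyl member's is the lower by 2.3 kcal/mol.

The cyclobutyl member's barrier moves by +11.9 kcal/mol from electronic energy to free energy, the cyanomethyl member's by +11.7 kcal/mol; taken as the cyanomethyl member's barrier less the cyclobutyl member's, the gap is +2.5 kcal/mol in electronic energy and +2.3 kcal/mol in free energy, a move of 0.2 kcal/mol.

For the 214 pairs counted in this class, which 201 reactions make up, a barrier's move has a median size of 12.1 kcal/mol, a gap's move one of 0.3 kcal/mol, and eight of ten gaps move by no more than 0.7 kcal/mol; among the 120 pairs with a called gap in electronic energy the order is the same in free energy for 103, the other way round for none and too close to call for 17; this pair is among those counted.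

Turning to a further pair of the class, take the gap in electronic energy as the estimate of the gap in free energy, usually to within 0.7 kcal/mol; a single barrier is another matter: its median move, 12.1 kcal/mol, is at least twice the gap's, 0.3 kcal/mol; the 0.7 kcal/mol comes from the spread of the gaps' moves and says nothing of the error of the harmonic treatment.

For this pair the gap's move is 0.2 kcal/mol: within the 0.7 kcal/mol that covers eight cases of ten; the pair's order holds: the cyclobutyl member has the lower barrier in electronic energy and in free energy.

How often such an estimate holds was counted on some computed cases of the class; for further cases it may hold less often.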